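In the reaction `[CH:8]#[N+:3][S-:4].C[C:5](C)=[CH:7]C1CCC1>>C[C:5]1(C)[S:4][N:3]=[CH:8][C@@H:7]1C1CCC1`, C5 of the alkene carries two methyl groups, and C7 carries one hydrogen and the cyclobutyl ring. C7 and C5 are joined by the double bond of the alkene. In the other reactant, `[CH:8]#[N+:3][S-:4]`, C8 carries one hydrogen and is triply bonded to N3, and N3 is bonded to S4. N3 bears the formal positive charge and S4 the formal negative charge.

As drawn, from left to right, this step is a 1,3-dipolar cycloaddition of a nitrile sulfide to an alkene.

Two bonds form: C8-C7 joins the carbon end of the chain to the alkene carbon with the cyclobutyl ring, and S4-C5 joins the sulfur to the alkene carbon with the two methyl groups. C7-C5 drops to a single bond. C8-N3 is drawn triple on the left and double on the right. No hydrogen moves in the drawing: C8 and C7 each keep theirs. The drawn product `CC1(C)SN=C[C@@H]1C1CCC1` contains a five-membered ring of one sulfur, one nitrogen and three carbons, and it carries no formal charges. In that ring the two methyl groups stand on the carbon next to the sulfur, and the cyclobutyl ring stands on the neighbouring carbon.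

Unless something else is named, an energy here is an electronic energy at B3LYP-D3(BJ)/def2-SVP in the gas phase, and a barrier is counted from the complex of the two partners. Bond orders are Wiberg bond orders in the IAO basis.

Where along the path does the transition state lie? The transition state comes at 25% of the stretch of the path in which the bonds change. How far have the bond changes come at that point? Judged by how far the bond changes have come at the transition state, 25% on average (under 40% early, over 60% late), the transition state is early; the per cent of the stretch says where it lies on the way, which is another measure. The atom pairs to look at there are C8 with C7 and S4 with C5: at 25% of the stretch of the path in which the bonds change the electronic energy at B3LYP-D3(BJ)/def2-SVP in the gas phase is 12.3 kcal/mol above the complex of the two partners, with C8-C7 at 2.20 Å (bond order 0.29), S4-C5 at 2.96 Å (0.19). How high is the climb to this point? The calculation gives a 12.3 kcal/mol barrier in electronic energy above the complex of the two partners at B3LYP-D3(BJ)/def2-SVP in the gas phase, with a 15.8 kcal/mol barrier in electronic energy above the complex of the two partners at ωB97M-V/def2-TZVP//B3LYP-D3(BJ)/def2-SVP in the gas phase beside it. Along the path the bonds change in one stage.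

The same pairs, C8 with C7 and S4 with C5, are the ones to read at the next point: at 98% of the stretch of the path in which the bonds change the electronic energy at B3LYP-D3(BJ)/def2-SVP in the gas phase is 28.0 kcal/mol below the complex of the two partners, with C8-C7 at 1.53 Å (bond order 0.98), S4-C5 at 2.16 Å (0.83). At 98% of that stretch the path is not yet at its end: the energy there lies 10.4 kcal/mol above the minimum at the product end of the path. In the calculation the step has a -38.4 kcal/mol reaction energy in electronic energy between the minima at the two ends of the path at B3LYP-D3(BJ)/def2-SVP in the gas phase. On the same geometries the more reliable ωB97M-V/def2-TZVP gives this step a reaction energy of -47.4 kcal/mol.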